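`C[C@@H](O)[C@@H:4]1[O:9][CH2:2]1`

Of C4-H2, C2-H2 and C4-C2, which bonds have to be made and which broken in `C[C@@H](O)[C@@H:4]1[O:9][CH2:2]1>>C[C@@H](O)[CH2:4][O+:9]=[CH-:2]`?

Sorted by what happens to the bonds, this step stands with steps that start from one molecule, from two public data sets, recomputed at one level, in which likewise a carbon-hydrogen bond forms, a carbon-carbon bond breaks, a carbon-hydrogen bond breaks and a carbon-oxygen single bond becomes a double bond. In the steps of one class the same bonds change and the same ones share an atom; the members have at most 10 non-hydrogen atoms.

C4-H2 has to be made, and C2-H2 and C4-C2 have to be broken. The reactant is an epoxide, a three-membered ring of C4, O9 and C2, in which O9 is joined to each carbon by a single bond. C4 bears one hydrogen and a hydroxyethyl group, whose attached carbon carries a methyl group, a hydroxyl group and a hydrogen. C2 is a methylene carbon, and H2 is one of its two hydrogens. H2 is the atom shared by the bond that forms and the bond that breaks on C2. Loss of C4-C2 opens the ring into a chain through O9, and C2-O9 rises to a double bond. In the product, C4 is a methylene carbon, no longer a stereocentre, between O9 and the hydroxyethyl carbon; O9 carries a formal positive charge; C2 bears a single hydrogen and a formal negative charge. At the transition state three of the four named atoms form a ring, and the fourth lies outside it.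

The two barriers are taken from the minimum at the reactant end of the path; one level serves throughout, B3LYP-D3(BJ)/def2-SVP in the gas phase, for geometries and harmonic frequencies too; in this class one molecule passes through the saddle point. The zero-point energy is the vibrational energy left at absolute zero; the saddle point's share less the starting point's is added to the electronic barrier. With zero-point energy the barrier of this step reads 76.0 kcal/mol, in electronic energy 79.4 kcal/mol: they differ by the correction, -3.4 kcal/mol. 199 steps counted for the class: a median correction of -4.3 kcal/mol, four in five between -5.3 kcal/mol and -3.2 kcal/mol; this step's correction lies inside that range. On a further step of the class take 4.3 kcal/mol off the electronic barrier and keep a margin of 1.1 kcal/mol: that held in at least four of five counted steps. 79.4 kcal/mol less 4.3 kcal/mol leaves 75.1 kcal/mol; computed: 76.0 kcal/mol; the gap, 0.9 kcal/mol, lies inside the margin.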